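`COC(=O)OC(C)(C)[C:7]#[CH:2].C1CO[BH:5]O1>>COC(=O)OC(C)(C)/[CH:7]=[CH:2]/[B:5]1OCCO1`

`CC(C)(C(F)(F)F)[C:7]#[CH:2].C1CO[BH:5]O1>>CC(C)(C(F)(F)F)/[CH:7]=[CH:2]/[B:5]1OCCO1`

Taken from left to right as drawn, each of the two reactions is a hydroboration of an alkyne by a free monomeric borane, boron and hydrogen adding to one side over four centres.

One group separates the two reactions: the methoxycarbonyloxy member carries a methoxycarbonyloxy group where the trifluoromethyl member carries a trifluoromethyl group. In the methoxycarbonyloxy member, an oxygen atom links the group to the rest of the alkyne, and that oxygen is bonded to a carbonyl carbon bearing a methoxy group. In the trifluoromethyl member, the link is a carbon atom bearing three fluorines. The left-hand side of each member holds two molecules. One is a terminal alkyne, with a triple bond between C2 and C7 and a hydrogen on C2. The other is the borane, whose five-membered ring contains B5, two oxygen atoms and two carbon atoms, with H5 on B5. The right-hand side of each member holds one molecule, an alkene in which the boron ring stands on C2 and the former H5 on C7. For both members, the right-hand side has two bonds that the left-hand side lacks: C2-B5 and C7-H5. The B5-H5 bond is gone, and the triple bond between C2 and C7 is drawn as a double bond on the right-hand side. The changed group is bonded to a carbon that also bears two methyl groups. That carbon is bonded to C7, and one carbon atom stands between the group and C7 on both sides of each reaction.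

A difference of 1.0 kcal/mol or less is too close to call; above that, the lower reaction energy is the more negative or less positive one; what is compared throughout is the electronic reaction energy at B3LYP-D3(BJ)/def2-SVP; both reaction energies are defined alike: the difference between the separate, relaxed molecules of the two sides, with the left-hand side subtracted; the four numbers rest on the structures optimised in the gas phase.

In the gas phase the reaction energy of the methoxycarbonyloxy member is -55.4 kcal/mol and that of the trifluoromethyl member -54.5 kcal/mol, 0.9 kcal/mol from each other: no lower member is named.

In a conductor-like polarizable continuum model of acetonitrile, -53.7 kcal/mol is computed as the reaction energy of the methoxycarbonyloxy member, -52.5 kcal/mol as that of the trifluoromethyl member; the two differ by 1.2 kcal/mol, with the methoxycarbonyloxy member the lower.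

The difference, the trifluoromethyl member's reaction energy less the methoxycarbonyloxy member's, is what a formal exchange would cost or give: the trifluoromethyl member's reaction forwards together with the methoxycarbonyloxy member's backwards.

The shifts from the gas phase to the conductor-like model of acetonitrile are +1.7 kcal/mol (the methoxycarbonyloxy member) and +2.0 kcal/mol (the trifluoromethyl member); the difference was +0.9 kcal/mol and becomes +1.2 kcal/mol: a change of 0.3 kcal/mol.

For 90 counted pairs from 68 reactions of the class, the median shift of a reaction energy is 2.0 kcal/mol in size, the median change of a difference 0.3 kcal/mol; eight in ten differences change by 0.6 kcal/mol or less; 57 pairs can be ranked in the gas phase, and in the conductor-like model of acetonitrile the ranking is unchanged in 54, reversed in none and lost, as too close, in 3; the pairs counted for the class include this pair.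

On a further pair from this class, the difference in the conductor-like model of acetonitrile can be put equal to the one in the gas phase, a rule that is off by 0.6 kcal/mol or less eight times out of ten; the lower member stays the lower in 54 of 57 pairs that can be ranked; single reaction energies are shifted at least twice as much, 2.0 kcal/mol against 0.3 kcal/mol in the median; what is measured is the change of medium, not the error of the continuum model.

Held against that rule, this pair's difference changes by 0.3 kcal/mol, within the rule's 0.6 kcal/mol; no ranking can be given in the gas phase; in the conductor-like model of acetonitrile the methoxycarbonyloxy member is the lower.

How often such an estimate holds was counted on some computed cases of the class; for further cases it may hold less often.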